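Look at the drawing with me before you think about any energy. Here is the reaction of the acetoxymethyl member: `Cl[C:6]1=[CH:8]C[CH:9]=[CH:1]1.CC(=O)OC[CH:3]=[O:2]>>CC(=O)OC[C@H:3]1[C@@H:9]2C[C@@H:8]([C:6](Cl)=[CH:1]2)[O:2]1`. The diene is `Cl[C:6]1=[CH:8]C[CH:9]=[CH:1]1`, and its chlorine sits on C6, an inner carbon next to the terminus C8. The other terminus is C9, and a methylene carbon links C9 back to C8. What meets this diene? An aldehyde, `CC(=O)OC[CH:3]=[O:2]`, whose carbon C3 carries the acetoxymethyl group. The second member keeps the diene and has a difluoromethyl group on C3 instead: `FC(F)[CH:3]=[O:2]`.

Where does the change sit? On C3 itself, an atom that gains a bond. Two bonds form, C9-C3 and C8-O2, while C3-O2, C6-C8 and C1-C9 drop to single bonds and C1-C6 rises to a double bond. In one member the ester oxygen stands on the methylene next to C3. In the other the fluorines stand on the carbon next to C3.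

What would you expect from these structures alone? The forecaster reasoned that the fluorines should pull electron density off C3 and make the aldehyde a better acceptor. The forecaster judged the lone ester oxygen to be a weaker pull. The forecaster expected the difluoromethyl member to have the lower barrier, and it guessed a definite size for the gap.

Now to the energies: unless the sentence names something else, read every energy as electronic energy at ωB97M-V/def2-TZVP on geometries from B3LYP-D3(BJ)/def2-SVP in the gas phase and every barrier as measured from the separated molecules. The blind forecast that the difluoromethyl member would have the lower barrier holds: the barrier in electronic energy above the separated molecules at ωB97M-V/def2-TZVP//B3LYP-D3(BJ)/def2-SVP in the gas phase for the acetoxymethyl member, 19.6 kcal/mol, is higher than that for the difluoromethyl member, 14.6 kcal/mol. On the size of the gap, the blind forecast of 2.0 kcal/mol for the gap by which the difluoromethyl member would lie below the other, both barriers taken in electronic energy above the separated molecules at ωB97M-V/def2-TZVP//B3LYP-D3(BJ)/def2-SVP in the gas phase, came out 3.0 kcal/mol too small. In the calculation, the barrier in electronic energy above the separated molecules at ωB97M-V/def2-TZVP//B3LYP-D3(BJ)/def2-SVP in the gas phase of the acetoxymethyl member lies 5.0 kcal/mol above that of the difluoromethyl member.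

What do the two transition states look like? Begin with the acetoxymethyl member, which shows lengths of 1.97 Å for C9-C3 and 2.06 Å for C8-O2 at the transition state of the acetoxymethyl member. The difluoromethyl member shows lengths of 1.96 Å for C9-C3 and 2.11 Å for C8-O2 at the transition state of the difluoromethyl member.

How far has each bond come? You need a yardstick here: bond orders are Wiberg bond orders in the IAO basis, at B3LYP-D3(BJ)/def2-SVP. C3 carries the varied group, and that is where you look next. The two members are about the same in the C9-C3 distance, the share of its change in bond order that C9-C3 has made and the share of its change in bond order that C8-O2 has made, all at the transition state. Now turn to the bond at the oxygen end: C8-O2 at the transition state of the acetoxymethyl member, 2.06 Å, is shorter than that bond at the transition state of the difluoromethyl member, 2.11 Å. Within the difluoromethyl member, at the transition state of the difluoromethyl member, C8-O2 is less advanced than C9-C3. Where on the path do these saddle points stand? The transition state is central in both members.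

And where does the step end? The reaction energy in electronic energy between the separate, relaxed molecules of the two sides at ωB97M-V/def2-TZVP//B3LYP-D3(BJ)/def2-SVP in the gas phase for the difluoromethyl member, -18.6 kcal/mol, is lower than that for the acetoxymethyl member, -14.3 kcal/mol. Finally, set beside all this the second pair of barriers: the barrier in electronic energy above the separated molecules at B3LYP-D3(BJ)/def2-SVP in the gas phase for the acetoxymethyl member, 15.7 kcal/mol, is higher than that for the difluoromethyl member, 10.3 kcal/mol.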